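Student: How do I read the step `CC(C)OC[C:8][O:5]C.C[SiH3:3]>>CC(C)OC[C@H:8]([O:5]C)[SiH2:3]C`, bond by bond, and what does the calculation make of its two sides?

Tutor: Three bonds change: C8-Si3 and C8-H3 form, and Si3-H3 breaks. As drawn, from left to right, this step is an insertion of a singlet carbene into the Si-H bond of a hydrosilane. On the left stand two molecules. The carbene is `C[O:5][C:8]COC(C)C`, and its reacting atom is C8, a carbon with two bonds and no hydrogen as drawn. O5, the oxygen of a methoxy group, is attached directly to C8. The other group on C8 is a methylene carrying an isopropoxy group. The partner is `C[SiH3:3]`, methylsilane, whose silicon atom Si3 bears one methyl group and three hydrogens; H3 is one of those three. On the right stands a single molecule, `C[O:5][C@@H:8](COC(C)C)[SiH2:3]C`. Both new bonds end at the one carbon, C8, which has four bonds on the product side and is drawn as a stereocentre with a defined configuration. Si3 has four bonds on both sides, with C8 in the place of H3.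

Both reaction energies are taken between the separate, relaxed molecules of the two sides, the reactant side's energy being taken off the product side's; energies, geometries and harmonic frequencies alike come from B3LYP-D3(BJ)/def2-SVP, gas phase; in this class two molecules become one; 298.15 K, every species an ideal gas at 1 atm. This step has an electronic reaction energy of -75.9 kcal/mol; in free energy it stands at -58.8 kcal/mol: a correction of +17.1 kcal/mol. The entropy term alone comes to +12.4 kcal/mol: the product is one molecule where two moved and turned freely, and that motion is now vibration; the rest of the correction, +4.7 kcal/mol, is zero-point energy and thermal enthalpy. Leaving the class aside and counting all 22,021 computed steps in which two molecules become one, none larger than 28 non-hydrogen atoms, the corrections centre on a median of +18.1 kcal/mol, with four in five between +16.1 kcal/mol and +19.7 kcal/mol; without a class to go by, the estimate is the electronic reaction energy plus 18.1 kcal/mol, give or take 2.0 kcal/mol. That count is mostly of cycloadditions, though, and a whole class of any kind can lie outside its margin, often at about 15 kcal/mol. Set apart as this class, 39 counted steps show a median correction of +16.8 kcal/mol, with +15.1 kcal/mol to +18.3 kcal/mol for four in five; the step told here stands inside that range. The reaction energy in free energy of a further step of this class is estimated by its electronic reaction energy plus 16.8 kcal/mol, the margin being 1.7 kcal/mol, as far as that range reaches from the median; what the margin covers is the correction's spread, not the error of a reaction energy. On this step, by the count of molecules alone, -75.9 kcal/mol plus 18.1 kcal/mol gives -57.8 kcal/mol, 1.0 kcal/mol from the computed -58.8 kcal/mol: inside the count's margin of 2.0 kcal/mol. The class's rule on this step: -75.9 kcal/mol plus 16.8 kcal/mol gives -59.1 kcal/mol, 0.3 kcal/mol from the computed -58.8 kcal/mol, inside the class's margin of 1.7 kcal/mol; of the two the class's rule lands nearer.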